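`C[c:2]1[n:4][n:1](-c2cc(F)cc(F)c2)[c:8](=O)[o:7]1`

C2-O7 and N1-C8 are the two bonds that have to break in `C[c:2]1[n:4][n:1](-c2cc(F)cc(F)c2)[c:8](=O)[o:7]1>>C[C:2]#[N+:4][N-:1]c1cc(F)cc(F)c1.O=[C:8]=[O:7]`. As drawn, from left to right, this step is a loss of carbon dioxide from a 1,3,4-oxadiazol-2(3H)-one to a nitrile imine.

What stands on the left? One molecule, `C[c:2]1[n:4][n:1](-c2cc(F)cc(F)c2)[c:8](=O)[o:7]1`, built on a five-membered ring. In that ring C2 carries a double bond to N4, N4 a single bond to N1, N1 a single bond to C8, C8 a single bond to O7, and O7 a single bond to C2. C8 also bears a carbonyl oxygen outside the ring, an atom without a label.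

What stands on the right? Two separate molecules. One is the nitrile imine `C[C:2]#[N+:4][N-:1]c1cc(F)cc(F)c1`, an open chain of C2, N4 and N1, with a formal positive charge on N4 and a formal negative charge on N1. The other is carbon dioxide, `O=[C:8]=[O:7]`, in which C8 lies between O7 and the former carbonyl oxygen, with a double bond to each.

Which bonds are new on the product side? As drawn, no pair of atoms that was apart on the left is joined on the right. The new features lie in bonds already present: C2-N4 rises to a triple bond, and C8-O7 rises to a double bond. With C2-O7 and N1-C8 gone, the ring is cut in two places, with C2, N4 and N1 in one molecule and C8 and O7 in the other.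

What sits at the reacting atoms? C2 bears a methyl group. N1 bears a phenyl ring with two fluorine atoms, each meta to the carbon joined to N1. N4 has no substituent.

Electronic energies in the gas phase are used throughout; the two levels differ in how the energy is computed, not in the structures: the geometries are those of B3LYP-D3(BJ)/def2-SVP; by reaction energy is meant the difference between the separate, relaxed molecules of the two sides. This step's reaction energy is 44.5 kcal/mol at M06-2X/def2-TZVP and 47.5 kcal/mol at ωB97M-V/def2-TZVP; the shift is +3.0 kcal/mol. For this class (111 counted steps), the shift has a median of +2.5 kcal/mol, eight of ten from +1.6 kcal/mol to +3.8 kcal/mol; this step, one of those counted, lies inside that span. Given a further step of the class, the estimate of the reaction energy at ωB97M-V/def2-TZVP is the value at M06-2X/def2-TZVP plus 2.5 kcal/mol, with a margin of 1.3 kcal/mol (how far that span reaches from its median); it is the shift's spread that the margin measures: how near either level comes to the true value is another matter. Worked on this step, 44.5 kcal/mol plus 2.5 kcal/mol makes 47.0 kcal/mol, against 47.5 kcal/mol at ωB97M-V/def2-TZVP, 0.5 kcal/mol away, inside the margin.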